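`Br[C:7]#[N+:4][O-:8].COC(=O)[C:6](SC)=[CH2:9]`

Bromine sits on C7 of `Br[C:7]#[N+:4][O-:8]`, the carbon end of a chain of C7, N4 and O8 with a formal positive charge on N4 and a formal negative charge on O8. In `COC(=O)[C:6](SC)=[CH2:9]`, C6 carries a methylthio group and a methyl ester group, and its double bond runs to the unsubstituted methylene end C9. The product side holds the single molecule `COC(=O)[C@@:6]1(SC)[O:8][N:4]=[C:7](Br)[CH2:9]1`.

As drawn, from left to right, this step is a 1,3-dipolar cycloaddition of a nitrile oxide to an alkene.

The product is a five-membered ring of C6, O8, N4, C7 and C9. Two bonds are new on the product side: C7-C9 forms between the brominated carbon and the methylene end, and O8-C6 forms between the oxygen and the substituted alkene carbon. C9-C6 drops to a single bond, and C9 is a ring methylene flanked by C6 and C7. C7-N4 is a triple bond in the nitrile oxide and a double bond in the product. No pair of bonded atoms is separated as drawn. The formal charges on N4 and O8 are absent from the product. In the product, C6 bears four different neighbours, namely O8, C9, the sulfur of the methylthio group and the carbonyl carbon of the ester, and the drawing gives it one configuration.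

One set of geometries, optimised at B3LYP-D3(BJ)/def2-SVP, serves both levels; the comparison is of electronic energies in the gas phase; each reaction energy is taken between the separate, relaxed molecules of the two sides. This step's reaction energy is -50.0 kcal/mol at B3LYP-D3(BJ)/def2-SVP and -46.5 kcal/mol at B3LYP-D3(BJ)/def2-TZVP: a shift of +3.5 kcal/mol. Within the class, over 1,539 counted steps, the median shift is +4.4 kcal/mol and eight of ten fall between +3.3 kcal/mol and +5.6 kcal/mol; this step is among those counted and lies inside that span. For a further step of this class, add 4.4 kcal/mol to the value at B3LYP-D3(BJ)/def2-SVP, and the result estimates its reaction energy at B3LYP-D3(BJ)/def2-TZVP, give or take 1.2 kcal/mol, as far as that span reaches from the median; the margin tells how well the one level can stand in for the other in this class, not how accurate either is. Applied to this step, the rule turns -50.0 kcal/mol into -45.6 kcal/mol (plus 4.4 kcal/mol); the calculation at B3LYP-D3(BJ)/def2-TZVP has -46.5 kcal/mol, a gap of 0.9 kcal/mol, inside the margin. This step's reaction energy is better taken from ωB97M-V/def2-TZVP, which on the same geometries gives -57.3 kcal/mol.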